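The forecaster had the drawn structures in front of it, the list of bonds that change, the level of theory and the medium, and it had not one number from the calculation. It could see no energy, no length and no charge. Here is the step as drawn: `[CH2:1]=[NH+:9][CH2-:5].COC(OC)/[CH:4]=[CH:3]/C>>COC(OC)[C@@H:4]1[CH2:5][NH:9][CH2:1][C@H:3]1C`. As drawn, from left to right, this step is a 1,3-dipolar cycloaddition of an azomethine ylide to an alkene. Partner A is `[CH2:1]=[NH+:9][CH2-:5]`, which bears C1, C5 and N9, and partner B is `C/[CH:3]=[CH:4]/C(OC)OC`, which bears C3 and C4.

Reading the drawing, partner A is a chain of three atoms, C1, N9 and C5, with a formal plus charge on the nitrogen and a formal minus charge on C5. Both carbon ends are plain methylene groups, and the nitrogen carries one hydrogen. Partner B is an alkene with a methyl group on C3 and a dimethoxymethyl group on C4. Two bonds form, C1-C3 and C5-C4, and a five-membered ring with one nitrogen closes in the product. The C3-C4 double bond drops to a single bond, and so does the C1-N9 double bond. The product carries its methyl group and its dimethoxymethyl group on neighbouring ring carbons, and the formal charges are gone. Nothing in the drawing gives the energy of any of this, or the distance at which the new bonds begin to matter.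

From those structures the forecaster reasoned that a ylide with nothing on its carbon ends should be very reactive, with high-lying orbitals. It judged the alkene to be unactivated, since neither the methyl group nor the dimethoxymethyl group should pull strongly on the double bond. The forecaster concluded that the reactive ylide and the unactivated alkene should together set the height of the barrier above the separated molecules. The forecaster reasoned that two identical ylide ends should leave any difference between the new bonds to the alkene. It expected C3 to be easier to reach than C4. C1-C3 should therefore be the shorter of the two bonds at the transition state, and C5-C4 should be the longer. The forecaster concluded that a reactive ylide building two new bonds should pass its transition state early, with both forming bonds still long.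

Start with the geometry of the saddle point, the highest point on the path. The optimised structure has C1-C3 at 2.54 Å at the transition state. The forecast of 2.22 Å for C1-C3 turned out 0.32 Å too short. Across the ring, the other new bond comes out with C5-C4 at 2.49 Å. The forecast of 2.32 Å for C5-C4 turned out 0.17 Å too short. For scale, the finished ring has C1-C3 at 1.56 Å at the product end of the path and C5-C4 at 1.55 Å.

How high is that saddle point? Energies are given in electronic energy at PBE0-D3(BJ)/def2-TZVP//B3LYP-D3(BJ)/def2-SVP in the gas phase and a barrier is counted from the separated molecules, unless something else is named. Starting from the pair as they first sit side by side, the calculation finds a barrier that comes to 2.0 kcal/mol above the complex of the two partners, in electronic energy at PBE0-D3(BJ)/def2-TZVP//B3LYP-D3(BJ)/def2-SVP in the gas phase. The same saddle point gives a barrier that comes to -1.7 kcal/mol above the separated molecules, in electronic energy at PBE0-D3(BJ)/def2-TZVP//B3LYP-D3(BJ)/def2-SVP in the gas phase. The blind forecast of 9.0 kcal/mol for the barrier in electronic energy above the separated molecules at PBE0-D3(BJ)/def2-TZVP//B3LYP-D3(BJ)/def2-SVP in the gas phase turned out 10.7 kcal/mol too high. Counted from the separated molecules this barrier is negative: the two first bind to a complex 3.7 kcal/mol below them, and the saddle point still lies below where they started.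

Next comes the price of bending each partner into shape. The electronic distortion energy of partner A at B3LYP-D3(BJ)/def2-SVP in the gas phase, 5.0 kcal/mol, and that of partner B, 4.5 kcal/mol, are about the same. Set against that price stands an electronic interaction energy of -12.4 kcal/mol between the two distorted partners at the transition state at B3LYP-D3(BJ)/def2-SVP in the gas phase. Once the ring is closed, the computed balance is a -72.8 kcal/mol reaction energy between the separate, relaxed molecules of the two sides, in electronic energy at PBE0-D3(BJ)/def2-TZVP//B3LYP-D3(BJ)/def2-SVP in the gas phase.

The frontier orbitals of the two partners are the next thing to read. The gap from the HOMO of partner A to the LUMO of partner B at B3LYP-D3(BJ)/def2-SVP, 4.5 eV, is smaller than the gap from the HOMO of partner B to the LUMO of partner A at B3LYP-D3(BJ)/def2-SVP, 7.0 eV.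

What remains is how far the electrons and the bonds have moved at the saddle point. By bond order is meant the Wiberg bond order in the IAO basis, by charge the IAO charge, at B3LYP-D3(BJ)/def2-SVP. Between the partners, partner A has given up 0.12 e of charge at the transition state, and partner B has taken up 0.12 e of charge at the transition state. The two new bonds show a bond order of 0.23 for C1-C3 at the transition state and a bond order of 0.22 for C5-C4. Inside the partners the calculation has a bond order of 1.67 for C3-C4, next to a bond order of 1.34 for C1-N9 and a bond order of 1.36 for N9-C5. The path has a single stage, and along the path C1-C3 and C5-C4 change together. The two forming bonds have made 20% of their change in bond order on average at the transition state, and C1-C3 and C5-C4 are about equally far along at the transition state. The blind forecast that the transition state would be early holds: this is an early transition state.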